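The forecaster saw the drawn structures, the list of bonds that change, the level of theory and the medium; it saw no energy, no length and no bond order. The reactant `C/[N:7]=[C:2](N)\[C:1](N)=[N:4]/C` is an open chain in which N7 is doubly bonded to C2, C2 is singly bonded to C1, and C1 is doubly bonded to N4. Each nitrogen of this chain bears a methyl group, and each carbon bears an amino group. In the product `C[n:7]1[c:2](N)[c:1](N)[n:4]1C` the two ends of the chain are joined, so a four-membered ring results. As drawn, N4-N7 forms, C1-N4 drops to a single bond, C2-N7 drops to a single bond, and C1-C2 rises to a double bond. With labels the step reads `C/[N:7]=[C:2](N)\[C:1](N)=[N:4]/C>>C[n:7]1[n:4](C)[c:1](N)[c:2]1N`.

The forecaster reasoned that the small ring and its nitrogen-nitrogen single bond would leave the product much less stable than the open chain. It reasoned that two neighbouring lone pairs pressed close in the ring would weaken that bond further. From such an unfavourable balance the forecaster inferred that the transition state would be late, with the two nitrogen ends already close. The amino groups were expected to stabilise the carbon-nitrogen double bonds of the reactant, and the forecaster thought that this help would be partly lost on closure. The methyl groups were expected to have to turn past one another as the ends rotate. The forecaster concluded that the barrier should lie above that of a plain hydrocarbon diene closing to its ring. For the new bond it argued that a nitrogen-nitrogen single bond would be short, and that at a late transition state the distance should be only moderately stretched beyond the final one.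

In the calculation the path runs in one stage, and the reacting atoms form a ring of four atoms at the saddle point. The geometry comes next: the optimised saddle point has N4-N7 measuring 2.04 Å at the transition state, set against N4-N7 measuring 1.47 Å at the product end of the path. The blind forecast of 1.95 Å for N4-N7 at the transition state is 0.09 Å shorter than the calculated value and counts as a hit. For the energies, barriers are counted from the minimum at the reactant end of the path; unless something else is named they are given in electronic energy, in the gas phase, at ωB97M-V/def2-TZVP//B3LYP-D3(BJ)/def2-SVP. The climb from the open chain to the saddle point is a barrier in electronic energy above the minimum at the reactant end of the path at ωB97M-V/def2-TZVP//B3LYP-D3(BJ)/def2-SVP in the gas phase that comes to 86.2 kcal/mol. The blind forecast of 48.0 kcal/mol for the barrier in electronic energy above the minimum at the reactant end of the path at ωB97M-V/def2-TZVP//B3LYP-D3(BJ)/def2-SVP in the gas phase lies 38.2 kcal/mol under the calculated value. The closure as a whole comes with a 48.2 kcal/mol reaction energy in electronic energy between the minima at the two ends of the path at ωB97M-V/def2-TZVP//B3LYP-D3(BJ)/def2-SVP in the gas phase. How far have the bonds come at the saddle point? Here bond orders are Wiberg bond orders in the IAO basis and charges are IAO charges, at B3LYP-D3(BJ)/def2-SVP. The ring shows an N4-N7 bond order of 0.57 at the transition state, a C1-N4 bond order of 1.18 and a C2-N7 bond order of 1.18. The carbon-carbon link has a C1-C2 bond order of 1.45. In terms of progress, N4-N7 has covered 59% of the way to its product bond order. On the position of the saddle point along the path, the blind forecast that the transition state would be late does not hold: this is a central transition state.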